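What could the forecaster see? It saw the structures, the bonds that change, the level and the medium. It saw no energy, no length and no charge from the calculation. I start from the same place.

The step as drawn is `COC[NH2+:9][BH3-:7].Fc1cccc([CH:1]=[O:6])c1>>COC[NH:9][BH2:7].Fc1cccc([CH2:1][OH:6])c1`.

As drawn, from left to right, this step is a transfer of two hydrogens from an amine borane to a carbonyl group.

Partner A is `[BH3-:7][NH2+:9]COC`, which bears H9, B7, H7 and N9, and partner B is `[O:6]=[CH:1]c1cccc(F)c1`, which bears C1 and O6.

I read the drawing. N9 is bonded to B7, and it carries H9 and a methoxymethyl group. B7 carries H7. N9 bears a formal plus charge and B7 a formal minus charge. On the other side, C1 is the aldehyde carbon, O6 is its oxygen, and a fluorine sits meta on the ring. H9-O6 and H7-C1 form. H9-N9 and B7-H7 break. C1-O6 drops to a single bond.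

Now the forecaster's line of thought. The forecaster reasoned that the oxygen of the methoxymethyl group would draw electron density from nitrogen. That would make H9 more acidic, and it should also reduce the hydride donating power of boron. The forecaster expected those two effects to cancel roughly on the barrier. The meta fluorine should make C1 a somewhat better hydride acceptor and should lower the barrier a little. Conjugation with the ring should stabilise the aldehyde and should raise the barrier. The forecaster judged the barrier from that balance.

The geometry came next. The forecaster expected the hydride transfer to lead and the proton transfer to lag. It reasoned that the developing alkoxide oxygen would become basic enough to pull the proton only once charge had built up on it. H7 should stand roughly midway between boron and carbon, with its new bond to carbon clearly stretched. The bond from nitrogen to H9 should be only mildly elongated. The forecaster judged the transition state central overall.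

I turn to the calculation and begin with the height of the climb. Unless something else is named, barriers are counted from the separated molecules and given in electronic energy, in the gas phase, at ωB97X-D/def2-TZVP//B3LYP-D3(BJ)/def2-SVP. The barrier in electronic energy above the separated molecules in the gas phase, always with the saddle point and the minima on both sides as optimised at B3LYP-D3(BJ)/def2-SVP, comes to 3.8 kcal/mol at B3LYP-D3(BJ)/def2-TZVP, 5.9 kcal/mol at ωB97M-V/def2-TZVP and 4.9 kcal/mol at ωB97X-D/def2-TZVP. The blind forecast of 17.0 kcal/mol for the barrier in electronic energy above the separated molecules at ωB97X-D/def2-TZVP//B3LYP-D3(BJ)/def2-SVP in the gas phase came out 12.1 kcal/mol too high.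

Where does the step end? Between the two sides lies a reaction energy of -20.3 kcal/mol between the separate, relaxed molecules of the two sides, in electronic energy at ωB97X-D/def2-TZVP//B3LYP-D3(BJ)/def2-SVP in the gas phase.

Now the saddle point itself. The optimised structure has a single imaginary frequency of 755i cm-1. Along the path the bonds change in one stage.

I take the carbon end. The finished alcohol has H7-C1 at 1.11 Å at the product end of the path, and the saddle point has H7-C1 at 1.36 Å at the transition state. The forecast of 1.45 Å for H7-C1 came out 0.09 Å too long, which counts as a hit.

I move to nitrogen. The amine borane has H9-N9 at 1.03 Å at the reactant end of the path, and the saddle point has H9-N9 at 1.16 Å at the transition state. The forecast of 1.12 Å for H9-N9 came out 0.04 Å too short, which counts as a hit.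

Two bonds remain. At boron, the start has B7-H7 at 1.23 Å at the reactant end of the path, and the saddle point has B7-H7 at 1.39 Å at the transition state. At oxygen, the finished alcohol has H9-O6 at 0.97 Å at the product end of the path, and the saddle point has H9-O6 at 1.35 Å at the transition state.

Lengths are settled, so I need electrons. By bond order is meant the Wiberg bond order in the IAO basis, by charge the IAO charge, at B3LYP-D3(BJ)/def2-SVP. Which way does the charge run? Partner A has given up 0.31 e of charge at the transition state, and partner B has taken up 0.31 e of charge at the transition state. The travelling atom on boron is H7 with a charge of -0.05 e at the reactant end of the path, and then H7 with a charge of 0.05 e at the transition state.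

Orbitals next. The gap from the HOMO of partner A to the LUMO of partner B at B3LYP-D3(BJ)/def2-SVP, 5.3 eV, is smaller than the gap from the HOMO of partner B to the LUMO of partner A at B3LYP-D3(BJ)/def2-SVP, 7.7 eV.

What does it cost to bend the partners into place? The electronic distortion energy of partner A at B3LYP-D3(BJ)/def2-SVP in the gas phase, 22.9 kcal/mol, is larger than that of partner B, 15.0 kcal/mol. Against that stands an electronic interaction energy of -38.1 kcal/mol between the two distorted partners at the transition state at B3LYP-D3(BJ)/def2-SVP in the gas phase.

Now I ask how far each bond has come. The bond order of H7-C1 at the transition state, 0.45, is larger than that of H9-O6, 0.30, and the bond order of B7-H7 at the transition state, 0.48, is smaller than that of H9-N9, 0.58. H7-C1 has covered 48% of the way to its product bond order at the transition state, and B7-H7 has covered 51% of the way to its product bond order. H9-O6 has covered 30% of the way to its product bond order, and H9-N9 has covered 29% of the way to its product bond order. Across the four bonds I note a synchronicity of 0.83 at the transition state. The four forming and breaking bonds have made 40% of their change in bond order on average at the transition state. The blind forecast that the transition state would be central does not hold: this is an early transition state.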